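`C=CC[N+:5](=[CH2:9])[O-:1].C[C:8](C=O)=[CH2:3]`

The bonds at stake are C9-C3, O1-C8, C9-N5 and C3-C8, all labelled in the reaction `C=CC[N+:5](=[CH2:9])[O-:1].C[C:8](C=O)=[CH2:3]>>C=CC[N:5]1[CH2:9][CH2:3][C@:8](C)(C=O)[O:1]1`. As drawn, from left to right, this step is a 1,3-dipolar cycloaddition of a nitrone to an alkene.

The nitrone `C=CC[N+:5](=[CH2:9])[O-:1]` carries its reacting atoms in one chain: C9, a methylene end, is doubly bonded to N5, and N5 is singly bonded to O1. N5 bears the formal positive charge and O1 the formal negative charge. The third substituent on N5 is an allyl group, attached through its methylene carbon, and its terminal carbon-carbon double bond lies outside the reacting atoms. The alkene `C[C:8](C=O)=[CH2:3]` has its double bond between C3, an unsubstituted methylene end, and C8. C8 bears two groups, a methyl group and a formyl group. Two bonds form: C9-C3 joins the two methylene ends, and O1-C8 joins the nitrone oxygen to the carbon that bears both substituents. C9-N5 drops to a single bond, and C3-C8 drops to a single bond. At the saddle point the reacting atoms form a ring of five atoms, and the shape is endo, with the formyl carbonyl s-cis to the reacting double bond C3-C8.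

The product `C=CC[N:5]1[CH2:9][CH2:3][C@:8](C)(C=O)[O:1]1` holds a new five-membered ring of N5, C9, C3, C8 and O1. N5 is now neutral and keeps the allyl group, and O1 is neutral as well. C8 is a stereocentre bearing the methyl group, the formyl group, O1 and C3, and it is drawn with one defined configuration. The allyl double bond and the formyl carbonyl stand intact in the product.

Counted from the complex of the two partners: electronic energies, gas phase, geometries from B3LYP-D3(BJ)/def2-SVP throughout. From the separated molecules this step's barrier at B3LYP-D3(BJ)/def2-SVP reads 0.4 kcal/mol; they first bind to a complex 7.9 kcal/mol below them, and from that complex the barriers here are counted. The depth of the complex is no sharp number here: in a double-zeta basis close partners borrow each other's basis functions, and that lowers both the complex and the transition state by a few kcal/mol against the separated molecules. This step's barrier reads 8.3 kcal/mol at B3LYP-D3(BJ)/def2-SVP and 10.2 kcal/mol at B3LYP-D3(BJ)/def2-TZVP, a move by +1.9 kcal/mol. Among the 386 steps of its class computed alike the median move is +2.5 kcal/mol; between +1.7 kcal/mol and +3.1 kcal/mol lie eight of ten: this step lies inside that span. For a next step of this class computed alike: add the class's median to the barrier at B3LYP-D3(BJ)/def2-SVP and allow for 0.8 kcal/mol: in eight of ten or more of these steps the sum lay that near the barrier at B3LYP-D3(BJ)/def2-TZVP. For this step too the sum came within the allowance: 10.8 kcal/mol, 0.6 kcal/mol from its barrier at B3LYP-D3(BJ)/def2-TZVP; with nothing added the two barriers lie 1.9 kcal/mol apart; this step is one of the 386 steps counted.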